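The bonds to be broken in `C1COC([C@H:8]2[O:3][O:5][O:2][CH2:6]2)O1>>[O+:2]([O-:5])=[CH2:6].C1COC([CH:8]=[O:3])O1` are C6-C8 and O5-O3, and none has to be made. The step drawn here, read from left to right, is a cycloreversion of a primary ozonide to a carbonyl oxide and a carbonyl compound. The reactant `C1COC([C@@H:8]2[CH2:6][O:2][O:5][O:3]2)O1` contains a five-membered ring of two carbons and three oxygens, in which the unbroken chain O3, O5, O2 runs from C8 to C6, and C8 is bonded directly to C6. C6 is a methylene carbon bound to O2. C8 carries one hydrogen and is a stereocentre; its remaining substituent is a second five-membered ring, of three carbons and two oxygens, attached through the carbon that bears both of that ring's oxygens. Two molecules result. One is the carbonyl oxide `[CH2:6]=[O+:2][O-:5]`, in which C6-O2 rises to a double bond, O2 bears a formal positive charge and O5, now terminal, bears a formal negative charge. The other is the aldehyde `[O:3]=[CH:8]C1OCCO1`, in which O3-C8 rises to a double bond and C8 is no longer a stereocentre. The geometries are those optimised in the gas phase, and a solvent model enters by single-point energies on them; barriers are told in electronic energy, at B3LYP-D3(BJ)/def2-SVP; the zero of every barrier is the reactant at its lowest located minimum. This step's barrier is 17.9 kcal/mol in the gas phase and 16.3 kcal/mol in a conductor-like polarizable continuum model of toluene; the shift with the change of medium is -1.6 kcal/mol. Across the 32 steps counted in this class, eight of ten shifts lie from -1.8 kcal/mol to -1.2 kcal/mol, around a median of -1.6 kcal/mol; this step, itself counted, lies within that span. Should a further step of the class come up, its barrier in the gas phase less 1.6 kcal/mol stands for the one in the conductor-like model of toluene, in most cases within 0.4 kcal/mol (so far does the span reach from its median); such a margin leaves the continuum model's own error aside. For the step at hand, 17.9 kcal/mol less 1.6 kcal/mol gives 16.3 kcal/mol, the very value computed in the conductor-like model of toluene, to the tenth; the barrier in the gas phase, left as it is, lies 1.6 kcal/mol from the value computed in the conductor-like model of toluene.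

How often such an estimate holds was counted on some computed cases of the class; for further cases it may hold less often.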